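`C/[N:2]=[N+:9](\C)[N-:5]C(=O)C(F)(F)F.C1[CH:7]=[CH:3]1>>C[N:2]1[N:9](C)[N:5](C(=O)C(F)(F)F)[C@H:3]2C[C@@H:7]12`

`C/[N:2]=[N+:9](\C)[N-:5]C.C1[CH:7]=[CH:3]1>>C[N:2]1[N:9](C)[N:5](C)[C@H:3]2C[C@@H:7]12`

The pair shown is made of two reactions of a single class: from left to right as drawn, a 1,3-dipolar cycloaddition of an azimine to an alkene each time.

One group is swapped between the two drawings: N5 carries a trifluoroacetyl group in the trifluoroacetyl member and a methyl group in the methyl member. On the left-hand side of each member stand two molecules. One is the azimine, a chain of three nitrogens, N2, N9 and N5, with a double bond N2-N9, a formal plus charge on N9 and a formal minus charge on N5. The other is the alkene, a three-membered ring with its double bond between C7 and C3. On the right-hand side stands one molecule: a five-membered ring of N2, N9, N5, C3 and C7, fused to the three-membered ring at C7-C3. Two bonds are new in both members, N2-C7 and N5-C3. N2-N9 drops to a single bond, C7-C3 drops to a single bond, and the formal charges on N9 and N5 are gone. The swapped group sits on N5 on both sides, and N5 is an atom whose bonds change: it is one end of N5-C3.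

Gas phase and electronic energy are common to the four reaction energies; reactants and products keep the structures optimised at B3LYP-D3(BJ)/def2-SVP, at whichever level their energy is computed; lower means more negative or less positive, and a lower member is named only where the two differ by more than 1.0 kcal/mol; for both members the reaction energy is taken between the separate, relaxed molecules of the two sides, right-hand side less left-hand side.

At M06-2X/def2-TZVP, -62.3 kcal/mol is computed as the reaction energy of the trifluoroacetyl member, -56.4 kcal/mol as that of the methyl member: the trifluoroacetyl member is lower in reaction energy by 5.9 kcal/mol.

The trifluoroacetyl member has a reaction energy of -65.4 kcal/mol at ωB97M-V/def2-TZVP, the methyl member one of -58.9 kcal/mol; the trifluoroacetyl member's reaction energy is the lower of the two, by 6.5 kcal/mol.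

Run the methyl member's reaction forwards and the trifluoroacetyl member's backwards, on paper: the energy of that exchange is the methyl member's reaction energy less the trifluoroacetyl member's.

Between M06-2X/def2-TZVP and ωB97M-V/def2-TZVP the shifts in reaction energy are -3.1 kcal/mol for the trifluoroacetyl member, -2.5 kcal/mol for the methyl member; the difference was +5.9 kcal/mol and becomes +6.5 kcal/mol: a change of 0.6 kcal/mol.

The count for this class covers 289 pairs built from 214 reactions: a reaction energy shifts by 2.0 kcal/mol in the median, a difference by 0.4 kcal/mol (sizes only); eight in ten differences change by 0.7 kcal/mol at most; for the 215 pairs that can be ranked at M06-2X/def2-TZVP, the ranking at ωB97M-V/def2-TZVP is the same in 208, reversed in none and too close to call in 7; this pair was itself counted.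

For a pair of the class that was not counted, estimate the difference at ωB97M-V/def2-TZVP by the one at M06-2X/def2-TZVP; eight times out of ten the two lie within 0.7 kcal/mol; of the 215 ranked pairs the ranking survives in 208; one reaction energy alone shifts by 2.0 kcal/mol in the median, at least double the 0.4 kcal/mol of a difference; the 0.7 kcal/mol reflects how the differences scatter, not how accurate either level is.

This pair's own difference changes by 0.6 kcal/mol between the two settings, within the rule's 0.7 kcal/mol; and the trifluoroacetyl member keeps the lower reaction energy from M06-2X/def2-TZVP to ωB97M-V/def2-TZVP.

How often such an estimate holds was counted on some computed cases of the class; for further cases it may hold less often.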